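`CC(=O)[CH:3]=[N+:2]=[N-:6].CC(C)(C)OC[C:9]#[CH:7]`

I start with what is drawn. C3 carries one hydrogen and an acetyl group, and it sits in the diazo unit, bonded to N2. N2 is the middle nitrogen and N6 is the terminal one. On the other partner, C7 is the alkyne end and carries one hydrogen. C9 is the inner alkyne carbon and carries a methylene group, and that methylene group leads through an oxygen to a tert-butyl group. The acetyl group and the side chain stay intact in the drawing. Here is the reaction: `CC(=O)[CH:3]=[N+:2]=[N-:6].CC(C)(C)OC[C:9]#[CH:7]>>CC(=O)[C@H:3]1[N:2]=[N:6][CH:7]=[C:9]1COC(C)(C)C`. As drawn, from left to right, this step is a 1,3-dipolar cycloaddition of a diazo compound to an alkyne.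

Now I read the changes off the two sides. Two bonds form: C3-C9 and N6-C7. C3 is joined to C9 and N6 to C7, so a ring closes. I count it: C3, N2, N6, C7, C9, five atoms. C3-N2 drops to a single bond. C9-C7 drops to a double bond. C3 keeps its acetyl group and its hydrogen, and C9 keeps its side chain. C7 keeps its hydrogen. That much the drawing tells me. What it leaves open is the path itself.

I settle the terms now. Bond orders are Wiberg bond orders in the IAO basis and charges are IAO charges. Unless something else is named, barriers are counted from the complex of the two partners and given in electronic energy, in the gas phase, at B3LYP-D3(BJ)/def2-SVP.

I walk the path now, and I keep my eyes on C3-C9 and N6-C7. At 3% of the stretch of the path in which the bonds change, the electronic energy at B3LYP-D3(BJ)/def2-SVP in the gas phase is 12.4 kcal/mol above the complex of the two partners, with C3-C9 at 2.62 Å (bond order 0.06), N6-C7 at 2.50 Å (0.07).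

Where does the transition state lie? The transition state is reached at 34% of the stretch of the path in which the bonds change. How high is it? The calculation finds a barrier that comes to 20.6 kcal/mol in electronic energy above the complex of the two partners at B3LYP-D3(BJ)/def2-SVP in the gas phase. Right beside it stands a barrier that comes to 23.3 kcal/mol in electronic energy above the complex of the two partners at ωB97M-V/def2-TZVP//B3LYP-D3(BJ)/def2-SVP in the gas phase. How far have the bond changes come there? Judged by how far the bond changes have come at the transition state, 28% on average (under 40% early, over 60% late), the transition state is early; the per cent of the stretch says where it lies on the way, which is another measure. Which has come further at the transition state, N6-C7 or C3-C9? At the transition state, N6-C7 and C3-C9 are about equally far along.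

Now the order of events. I want it for the two new bonds over the whole stretch, and I ask it plainly. Do C3-C9 and N6-C7 change together, or one after the other? Along the path C3-C9 and N6-C7 change together. I commit to that and check each bond on its own. Where does each reach the middle of its change? C3-C9 reaches half of its change at 50% of the stretch of the path in which the bonds change, and N6-C7 reaches half of its change at 52% of that stretch. Along the path the bonds change in one stage.

I go back to C3 and C9, then to N6 and C7, once more. At 75% of the stretch of the path in which the bonds change, the electronic energy at B3LYP-D3(BJ)/def2-SVP in the gas phase is 6.1 kcal/mol below the complex of the two partners, with C3-C9 at 1.80 Å (bond order 0.81), N6-C7 at 1.78 Å (0.83). At 75% of that stretch the path is not yet at its end: the energy there lies 35.8 kcal/mol above the minimum at the product end of the path. The whole step has a reaction energy that comes to -41.9 kcal/mol in electronic energy between the minima at the two ends of the path at B3LYP-D3(BJ)/def2-SVP in the gas phase.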